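`[Pd:1]<-1(<-[P:3](c2ccccc2)(c2ccccc2)c2ccccc2)([Br:2])([c:6]2cncc(c2NC(c2ccc(c3nc(C)ccc32)OC)=O)Cl)<-[CH:5](=[CH2:4]1)C(=O)OC`

Next to Pd1 sit the pyridine carbon C6 and the alkene C5-C4, which carries a methyl ester on C5, as drawn here: `[Pd:1]<-1(<-[P:3](c2ccccc2)(c2ccccc2)c2ccccc2)([Br:2])([c:6]2cncc(c2NC(c2ccc(c3nc(C)ccc32)OC)=O)Cl)<-[CH:5](=[CH2:4]1)C(=O)OC>>[Pd:1]1(<-[P:3](c2ccccc2)(c2ccccc2)c2ccccc2)([Br:2])<-[c:6]2([CH2:4][C@@H:5]1C(OC)=O)c(NC(=O)c1c3c(c(cc1)OC)nc(cc3)C)c(cnc2)Cl`. The pyridine ring also bears a chlorine, and the ring carbon bonded to C6 holds an amide nitrogen whose carbonyl joins a quinoline ring with methoxy and methyl groups. In the starting complex Pd1 holds triphenylphosphine and bromide. The step is the shift of an aryl carbon from palladium to a bound alkene. In the drawing C6-C4 forms while Pd1-C4 breaks and Pd1-C6 loosens. In the end form C5 holds Pd1, the ester and the methylene C4. A neural network potential named OrbMol v2 gave energies and coordinates. At the start C6 stands across Pd1 from Br2, at the end C5 from P3, and no rearranged form was examined. The alkene starts in the plane of the other ligands, so no turn from an upright form is in the barrier. At the end C6 still fills a site on Pd1, and the drawing gives this looser hold as an arrow.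

The forecaster had the structures, the type of step, the method and a remark on the start, and no number. It read the alkene as already opposite the phosphine, and concluded that insertion needed no prior movement of any ligand. It gave the aryl group to C4, the unhindered alkene end made electrophilic by the ester, which left palladium on the ester-bearing C5. It weighed an ester-bearing alkene held firmly by the metal's electrons against a phosphine loosening that hold from the opposite site, and judged that a neutral bromide complex, less electrophilic than a cationic one, pointed to a moderate barrier. It counted the aryl ring, with its ring nitrogen and chlorine, as a somewhat reluctant migrating group, though the ortho amide held that ring upright to the coordination plane, letting its pi face lean toward C4 at the price of some strain. It judged the exchange of a metal-carbon bond and an alkene pi bond for a carbon-carbon bond and a metal-alkyl bond clearly downhill, helped by the ipso carbon staying weakly attached in the vacant site. It pictured the saddle point as a compact cyclic structure, early to middle along the path, with the bond from palladium to the aryl carbon still largely intact.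

C6-C4 goes from 2.69 Å at the start to 1.92 Å at the transition state and to 1.52 Å at the end. For C6-C4 at the saddle point the guess came to 2.05 Å, 0.13 Å too long. Pd1-C6 moves from 2.03 Å at the start to 2.13 Å at the transition state. The guess for Pd1-C6 at the saddle, 2.12 Å, was 0.01 Å too short. At the start Pd1-C4 is 2.38 Å, at the saddle point 2.36 Å, at the end 2.71 Å. C5-C4 is 1.35 Å at the start, 1.43 Å in the transition structure and 1.53 Å at the end. Pd1-C5 passes from 2.11 Å in the transition state to 2.05 Å at the end. At the start Pd1-P3 is 2.30 Å, at the transition state 2.35 Å, at the end 2.40 Å. OrbMol v2 approximates ωB97M-V/def2-TZVPD; a small network trained at this level on similar steps corrected the electronic energies. Pd1-Br2 passes from 2.52 Å through 2.46 Å in the transition state to 2.44 Å. Barriers count from the starting minimum, as gas-phase electronic energy, unless noted. The step carries a barrier that comes to 15.0 kcal/mol in electronic energy. The path started from a single initial conformer. The guess for the barrier in electronic energy, 17.0 kcal/mol, proved 2.0 kcal/mol too high. Counted from the start, the final form is 5.1 kcal/mol lower in electronic energy. The forecast of -13.0 kcal/mol for the end minus the start in electronic energy came out 7.9 kcal/mol too low. The end form faces a barrier that comes to 20.1 kcal/mol in electronic energy for the way back. Thermal terms come from the potential without the correction. The passage to the end costs a barrier of 15.4 kcal/mol in free energy (298 K, one atmosphere, low modes after Grimme), and the free energy of the step at 298 K comes to -4.4 kcal/mol. The earlier and later steps of the cycle were left out.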